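`NC(=O)[C@H:3]([CH:7]=[CH2:9])[O:8][C:4](C(F)(F)F)=[NH:6]`

Start with the ring of six reacting atoms at the saddle point, O8, C3, C7, C9, N6 and C4, in this step: `NC(=O)[C@H:3]([CH:7]=[CH2:9])[O:8][C:4](C(F)(F)F)=[NH:6]>>NC(=O)/[CH:3]=[CH:7]\[CH2:9][NH:6][C:4](C(F)(F)F)=[O:8]`.

The step drawn here, read from left to right, is a [3,3]-sigmatropic rearrangement of an allylic imidate to an amide (the Overman type).

What do you see on the left? C3 carries the amide group, the oxygen O8 and the carbon C7, and C7 is double-bonded to the end carbon C9. O8 is bonded to C4, which bears the trifluoromethyl group and a double bond to the nitrogen N6. Now look at the right. N6 is bonded to C9, and O8 is no longer attached to C3. So the new bond N6-C9 forms, and O8-C3 breaks. Around the ring, C4-O8 rises to a double bond and N6-C4 drops to a single bond. In the carbon chain, C3-C7 rises to a double bond and C7-C9 drops to a single bond. The amide group stays on C3, and the trifluoromethyl group stays on C4.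

So what do you want to know? How high is the barrier, what is the reaction energy, and how far does each number depend on the level you choose?

The saddle point and the minima on both sides were optimised at B3LYP-D3(BJ)/def2-SVP in the gas phase, and the saddle point found there is a chair. Every other level below is a single point on those structures: the atoms stay where they are, and only the energy is evaluated anew.

What follows is electronic energy at B3LYP-D3(BJ)/def2-SVP in the gas phase, with each barrier counted from the reactant at its lowest located minimum, wherever nothing else is named. How high is the saddle point? The calculation finds a 31.5 kcal/mol barrier at B3LYP-D3(BJ)/def2-SVP in the gas phase, in electronic energy, above the reactant at its lowest located minimum. And the product? The step comes out with a -24.5 kcal/mol reaction energy at B3LYP-D3(BJ)/def2-SVP in the gas phase, in electronic energy, between the reactant and the product, each at its lowest located minimum.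

Now walk through the other levels, one change at a time. What do you get if you take the dispersion term away and keep the basis set? You have a 34.8 kcal/mol barrier at B3LYP/def2-SVP//B3LYP-D3(BJ)/def2-SVP in the gas phase, in electronic energy, above the reactant at its lowest located minimum. For the step as a whole there is a -24.7 kcal/mol reaction energy at B3LYP/def2-SVP//B3LYP-D3(BJ)/def2-SVP in the gas phase, in electronic energy, between the reactant and the product, each at its lowest located minimum. And the dispersion term on its own? At B3LYP-D3(BJ)/def2-SVP, in electronic energy, the D3(BJ) dispersion term lowers the barrier, counted from the reactant at its lowest located minimum, by 3.3 kcal/mol.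

Put the dispersion term back and change the basis set. The step now has a 31.5 kcal/mol barrier at B3LYP-D3(BJ)/def2-TZVP//B3LYP-D3(BJ)/def2-SVP in the gas phase, in electronic energy, above the reactant at its lowest located minimum. Beside it stands a -23.0 kcal/mol reaction energy at B3LYP-D3(BJ)/def2-TZVP//B3LYP-D3(BJ)/def2-SVP in the gas phase, in electronic energy, between the reactant and the product, each at its lowest located minimum. What is the shift against the level of the geometry? Set against B3LYP-D3(BJ)/def2-SVP, B3LYP-D3(BJ)/def2-TZVP//B3LYP-D3(BJ)/def2-SVP moves the barrier, counted from the reactant at its lowest located minimum, by 0.0 kcal/mol: the two values count as about the same; both barriers are in electronic energy in the gas phase.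

Two further functionals remain on that basis set. What do you find with the first of them? The saddle point carries a 34.9 kcal/mol barrier at PBE0-D3(BJ)/def2-TZVP//B3LYP-D3(BJ)/def2-SVP in the gas phase, in electronic energy, above the reactant at its lowest located minimum. With the product comes a -23.7 kcal/mol reaction energy at PBE0-D3(BJ)/def2-TZVP//B3LYP-D3(BJ)/def2-SVP in the gas phase, in electronic energy, between the reactant and the product, each at its lowest located minimum. And the shift? Set against B3LYP-D3(BJ)/def2-SVP, PBE0-D3(BJ)/def2-TZVP//B3LYP-D3(BJ)/def2-SVP raises the barrier, counted from the reactant at its lowest located minimum, by 3.4 kcal/mol; both barriers are in electronic energy in the gas phase.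

Then the last one. Here you read a 38.1 kcal/mol barrier at ωB97X-D/def2-TZVP//B3LYP-D3(BJ)/def2-SVP in the gas phase, in electronic energy, above the reactant at its lowest located minimum. For the product you have a -23.5 kcal/mol reaction energy at ωB97X-D/def2-TZVP//B3LYP-D3(BJ)/def2-SVP in the gas phase, in electronic energy, between the reactant and the product, each at its lowest located minimum. One shift is left to ask for. Set against B3LYP-D3(BJ)/def2-SVP, ωB97X-D/def2-TZVP//B3LYP-D3(BJ)/def2-SVP raises the barrier, counted from the reactant at its lowest located minimum, by 6.6 kcal/mol; both barriers are in electronic energy in the gas phase.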